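`N#C[C:6](C#N)=[CH:7][CH2:4][N:3]=[N+:9]=[N-:2]>>N#C[C:6](C#N)([CH:7]=[CH2:4])[N:2]=[N+:9]=[N-:3]` is the cyano member, `c1coc([C:6](c2ncco2)=[CH:7][CH2:4][N:3]=[N+:9]=[N-:2])n1>>c1coc([C:6](c2ncco2)([N:2]=[N+:9]=[N-:3])[CH:7]=[CH2:4])n1` the oxazol-2-yl member. Read from left to right, both reactions drawn here are of one class: each is a [3,3]-sigmatropic shift of an allylic azide (Winstein rearrangement).

One change separates the two structures: C6 carries two cyano groups in the cyano member and two oxazol-2-yl rings in the oxazol-2-yl member. Each oxazol-2-yl ring is five-membered, holds one oxygen and one nitrogen, and is tied to C6 through the ring carbon between those two atoms. Everything else in the reactants is shared. C6 is doubly bonded to C7, a carbon with one hydrogen; C7 is bonded to the methylene carbon C4; C4 bears the azide chain, with N3 on carbon, N9 in the middle and N2 at the free end. Same bookkeeping for both reactions: N2-C6 forms and N3-C4 breaks. C7-C6 drops to a single bond and C4-C7 rises to a double bond. The azide chain keeps its three nitrogens in their sequence, but now N2 is the atom on carbon and N3 the free end. The changed groups sit directly on C6, an atom that gains a bond, and they stay there; no bond inside them changes. In each product C6 holds the azide chain through N2, C7 of a vinyl group that ends in the methylene C4, and the two groups of its member, cyano or oxazol-2-yl.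

A barrier means, for both members, the height above the reactant at its lowest located minimum; the barriers are told in electronic energy, in the gas phase; at 1.0 kcal/mol or less a gap counts as too close to call; no structure is optimised anew for either level: the geometries are those of B3LYP-D3(BJ)/def2-SVP. The cyano member comes to a barrier of 32.3 kcal/mol at B3LYP-D3(BJ)/def2-SVP, the oxazol-2-yl member to one of 27.2 kcal/mol; the gap is 5.1 kcal/mol, and the lower barrier is the oxazol-2-yl member's. For the cyano member the barrier at B3LYP-D3(BJ)/def2-TZVP is 30.7 kcal/mol, for the oxazol-2-yl member it is 25.7 kcal/mol; the oxazol-2-yl member's is the lower by 5.0 kcal/mol. The barriers move by -1.6 kcal/mol for the cyano member and by -1.5 kcal/mol for the oxazol-2-yl member between B3LYP-D3(BJ)/def2-SVP and B3LYP-D3(BJ)/def2-TZVP; with its sign, as the oxazol-2-yl member's barrier less the cyano member's, the gap reads -5.1 kcal/mol and then -5.0 kcal/mol: a move of 0.1 kcal/mol. Taking the counted pairs of the class together, 106 pairs of 82 reactions, by size, the median move is 2.3 kcal/mol for a barrier and 0.4 kcal/mol for a gap, and eight gaps of ten move by 0.9 kcal/mol or less; counted over the 92 pairs whose gap is called at B3LYP-D3(BJ)/def2-SVP: the same order at B3LYP-D3(BJ)/def2-TZVP in 86, the other order in none, too close to call in 6; this pair is one of those counted. When a further pair of the class is taken up, the gap at B3LYP-D3(BJ)/def2-TZVP is usually found within 0.9 kcal/mol of the gap at B3LYP-D3(BJ)/def2-SVP; the barriers themselves move at least twice as far: 2.3 kcal/mol in the median against 0.4 kcal/mol; these numbers are on the change of level alone, not on how true either level is. With 0.1 kcal/mol, the move of this pair's gap lies within the 0.9 kcal/mol that eight of ten keep; the pair's order holds: the oxazol-2-yl member has the lower barrier at B3LYP-D3(BJ)/def2-SVP and at B3LYP-D3(BJ)/def2-TZVP.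

How often such an estimate holds was counted on some computed cases of the class; for further cases it may hold less often.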